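`O=[C:1]1[CH:4]=[C:5](c2ccccc2)[C@@H:6]1C(F)(F)F>>O=[C:1]=[CH:4]/[C:5](c1ccccc1)=[CH:6]\C(F)(F)F`

`COC(OC)[C@H:6]1[C:1](=O)[CH:4]=[C:5]1c1ccccc1>>COC(OC)/[CH:6]=[C:5](/c1ccccc1)[CH:4]=[C:1]=O`

One class holds both reactions shown: taken from left to right as drawn, either one is an electrocyclic ring opening of a cyclobutenone to a vinylketene.

One group is all that changes between the two structures: the trifluoromethyl member carries a trifluoromethyl group on C6, and the dimethoxymethyl member carries a dimethoxymethyl group on that same atom. On the left-hand side of each reaction stands a four-membered ring ketone bearing a phenyl group. Its ring runs from C1 through C4 and C5 to C6 and back to C1. C1 is the carbonyl carbon, C4 and C5 share the ring double bond, C5 holds the phenyl group, and C6 is the saturated ring carbon with one hydrogen and the changed group. On the right-hand side of each reaction the ring is gone, and an open chain stands in its place with a ketene unit at one end. The bond changes are the same in both members. C1-C6 breaks. C1-C4 rises to a double bond, which completes the ketene unit with the oxygen on C1. C5-C6 rises to a double bond. C4-C5 drops to a single bond. The changed group sits directly on C6 on both sides, an atom whose bonds change: in the ring on the left-hand side, and at the end of the new C5-C6 double bond on the right-hand side.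

A reaction energy is, for both members, the difference between the reactant and the product, each at its lowest located minimum, left-hand side subtracted from right-hand side; lower means further towards the negative; at 1.0 kcal/mol or less apart, two reaction energies are too close to call; the level B3LYP-D3(BJ)/def2-SVP and the gas phase are common to the four reaction energies; the structures of reactants and products were optimised once, at B3LYP-D3(BJ)/def2-SVP, and their harmonic frequencies come from that level too; the conditions behind a free energy are an ideal gas at 1 atm for each molecule, and 298.15 K.

Taken in electronic energy, the reaction energy is 0.9 kcal/mol in the trifluoromethyl member's case and 2.5 kcal/mol in the dimethoxymethyl member's: a difference of 1.6 kcal/mol, and the trifluoromethyl member lies lower.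

The trifluoromethyl member has a reaction energy of -1.1 kcal/mol in free energy, the dimethoxymethyl member one of 0.8 kcal/mol; the difference comes to 1.9 kcal/mol, and the lower value belongs to the trifluoromethyl member.

On paper, the dimethoxymethyl member's reaction forwards and the trifluoromethyl member's backwards add up to an exchange, whose energy is the dimethoxymethyl member's reaction energy less the trifluoromethyl member's.

As the kind of energy changes, the trifluoromethyl member's reaction energy shifts by -2.0 kcal/mol, the dimethoxymethyl member's by -1.7 kcal/mol; the difference between the two changes by 0.3 kcal/mol, from +1.6 kcal/mol to +1.9 kcal/mol.

Within the class (275 counted pairs from 256 reactions), this change of the kind of energy shifts a reaction energy by 2.0 kcal/mol and the difference within a pair by 0.5 kcal/mol, median sizes; in eight pairs out of ten the difference changes by at most 1.0 kcal/mol; ranking is possible in electronic energy for 198 pairs: in free energy the ranking comes out the same in 188, opposite in none, too close to call in 10; that count includes this pair.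

In the case of one more pair from this class, the difference in electronic energy serves as the estimate in free energy, to within 1.0 kcal/mol eight times out of ten; the lower member stays the lower in 188 of 198 pairs that can be ranked; single reaction energies are shifted at least twice as much, 2.0 kcal/mol against 0.5 kcal/mol in the median; what is measured is the change of the kind of energy, not the error of the harmonic treatment.

This pair's own difference changes by 0.3 kcal/mol between the two settings, within the rule's 1.0 kcal/mol; the trifluoromethyl member stays the lower member, in electronic energy and in free energy.

How often such an estimate holds was counted on some computed cases of the class; for further cases it may hold less often.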